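Look at the reactant with me: `[H]/N=[C:3](/NCC)[C:1]#[N:5]`. What sits on C3? Three things: an imine nitrogen joined by a double bond, an ethylamino nitrogen, and the cyano group, attached through its carbon C1. N5 is the outer end of that cyano group and has no neighbour but C1. Now look at the product, `CCN[C:3](=N)[N+:5]#[C-:1]`. The two nitrogen substituents on C3 are drawn as they were, and the cyano unit is still intact, but it has turned round: it is now held through N5, which carries a formal positive charge, while C1 is terminal and carries a formal negative charge. So the bookkeeping is short. C3-C1 breaks and C3-N5 forms. C1 and N5 stay joined to each other throughout. The three reacting atoms form a ring of three atoms at the transition state.

What would you expect if you had nothing but these drawings? A forecaster in that position reasoned as follows. The migrating unit should lie side-on over C3, and such an arrangement should have the character of a cyanide anion facing a carbocation. The forecaster expected the lone pairs of both nitrogen neighbours to feed the emptying orbital on C3 and to spread the positive charge, and expected the cyanide fragment to depart and re-attach readily; on these grounds the barrier should come out clearly below what a plain alkyl carbon would demand. The forecaster also took the product side to be the costlier one and argued from there that the transition state should be late, with the new bond to N5 expected to be the tighter of the two. Given the partly ionic picture, both distances should be long.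

Now to the calculation, done at B3LYP-D3(BJ)/def2-SVP in the gas phase. What does the saddle point look like? At this level you find C3-N5 at 1.86 Å and C3-C1 at 1.80 Å at the transition state. For reference, the path starts with C3-C1 at 1.46 Å at the reactant end of the path and it closes with C3-N5 at 1.41 Å at the product end of the path. Does the charge picture show up? The calculation gives an IAO charge of 0.23 e on C3 at the reactant end of the path and then an IAO charge of 0.36 e on C3 at the transition state. On the migrating carbon it gives an IAO charge of 0.09 e on C1 at the reactant end of the path and then an IAO charge of -0.11 e on C1 at the transition state. As for the bond orders, the Wiberg bond order (IAO basis) of C3-C1 at the transition state, 0.48, is larger than that of C3-N5, 0.37. The guess that the new bond to N5 would be the tighter one does not hold, by length or by bond order. The overall measure is a mean progress of 45% over the two forming and breaking bonds (by Wiberg bond order) at the transition state. And the cost of the climb? This level of theory gives a barrier of 52.2 kcal/mol in electronic energy above the minimum at the reactant end of the path.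

Let us go through the guesses one at a time. On the forming bond: the blind forecast of 1.90 Å for C3-N5 at the transition state came out 0.04 Å too long, which counts as a hit. On the breaking bond: the forecast of 2.00 Å for C3-C1 came out 0.20 Å too long. On where the saddle point lies along the path: the blind forecast that the transition state would be late does not hold: this is a central transition state. On the energy: the blind forecast of 42.0 kcal/mol for the barrier in electronic energy above the minimum at the reactant end of the path came out 10.2 kcal/mol too low.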